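How far along its path does the saddle point of this step lie, and where does that stand among steps of its kind?

That is a good question, and we can take it slowly, starting with the groups on and next to the reacting atoms as they stand in the drawing: `C[C:2](C)=[N+:5]=[N-:6].CS(=O)(=O)[C:8](C)=[CH2:9]>>CS(=O)(=O)[C@:8]1(C)[C:2](C)(C)[N:5]=[N:6][CH2:9]1`. On the left, C2 of `C[C:2](C)=[N+:5]=[N-:6]` carries two methyl groups. C8 of `CS(=O)(=O)[C:8](C)=[CH2:9]` carries one methyl group and a methylsulfonyl group, attached through sulfur, while C9, at the other end of its double bond, carries two hydrogens. The step drawn here, read from left to right, is a 1,3-dipolar cycloaddition of a diazo compound to an alkene.

Now go through the diazo compound, `C[C:2](C)=[N+:5]=[N-:6]`, atom by atom. C2 has no hydrogen on it: it holds its two methyl groups and a double bond to N5. N5 stands in the middle of the three-atom chain and bears the formal plus charge. N6 stands at the end of that chain, bears the formal minus charge and carries no group at all.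

Next, look at the alkene, `[CH2:9]=[C:8](C)S(C)(=O)=O`. C8 is its substituted carbon, and the sulfur next to it carries two oxygens and a methyl group of its own. C9 is a plain methylene end.

Then come the bonds. Two bonds form: C2-C8 joins the carbon of the diazo chain to the substituted alkene carbon, and N6-C9 joins the end nitrogen to the methylene end. C2-N5 drops to a single bond, and C8-C9 drops to a single bond. N5-N6 is drawn double on both sides of the arrow, and the formal charges on N5 and N6 are absent from the drawing of the product. Every atom of the two reactants stays in the product, and no bond breaks outright.

The product, `C[C:2]1(C)[N:5]=[N:6][CH2:9][C@:8]1(C)S(C)(=O)=O`, is a ring of five atoms, running C2, N5, N6, C9, C8 and back to C2. C2 still holds both of its methyl groups, and C8 still holds its methyl group and its methylsulfonyl group. These two carbons bear no hydrogen and stand next to each other in the ring, and C8 is drawn as a stereocentre. C9 is a ring methylene between N6 and C8.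

At the saddle point, the reacting atoms C2, N5, N6, C9 and C8 form a ring of five atoms. How far have C2-C8 and N6-C9 come at that point?

Counted from the complex of the two partners, the energies are electronic, at B3LYP-D3(BJ)/def2-SVP in the gas phase; how far a bond has come is measured by the share made of its change in Wiberg bond order from end to end of the path. This step's barrier is 13.2 kcal/mol and its reaction energy -23.5 kcal/mol. The saddle point has C2-C8 at 2.37 Å (bond order 0.32) and N6-C9 at 2.07 Å (bond order 0.41). 37%: so far, on the mean, the two forming bonds have come at the saddle point; over 657 steps of the class, computed alike, the median is 34%, and the middle eight tenths run from 27% to 39%: this step lies inside that span. These steps split at their median reaction energy, -23.3 kcal/mol: the more downhill half has its saddle points at a median of 32%, the other half at 37%: in this class the bonds have come less far at the saddle points of the more downhill steps; this step is of the more downhill half. Over 87 classes computed alike the classes' saddle points lie at a median of 27% in the most downhill third of the classes, by their median reaction energies (-107.9 kcal/mol to -31.5 kcal/mol), of 39% in the middle third and of 51% in the third at the uphill end (-9.5 kcal/mol to +39.7 kcal/mol); this step's class, at -23.3 kcal/mol, stands in the middle third; for related steps textbooks know this direction, the more downhill the earlier the saddle point, as the Hammond postulate. Eight of ten or more of the steps of this step's class keep within 7 points of its median; allow for as much on a next step of the class; less far the more downhill that next step is. For steps of this kind the more reliable ωB97M-V/def2-TZVP puts the reaction energy about 8 kcal/mol lower than B3LYP-D3(BJ)/def2-SVP does, which would make it about -32 kcal/mol for this step. At ωB97M-V/def2-TZVP the median reaction energy for this step's class would be about -31 kcal/mol in place of -23.3 kcal/mol.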